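`Fc1c(F)c(F)c([N:4]=[N+:7]=[N-:5])c(F)c1F.CO/[CH:8]=[CH:9]/C`

The bonds to make are N4-C8 and N5-C9, and we write them up with the whole step beside them: `Fc1c(F)c(F)c([N:4]=[N+:7]=[N-:5])c(F)c1F.CO/[CH:8]=[CH:9]/C>>CO[C@@H:8]1[N:4](c2c(F)c(F)c(F)c(F)c2F)[N:7]=[N:5][C@H:9]1C`. The step drawn here, read from left to right, is a 1,3-dipolar cycloaddition of an azide to an alkene. No bond is drawn as breaking: C8-C9 drops to a single bond, and N4-N7 drops to a single bond. On the azide side, N4 carries the pentafluorophenyl ring, and N7 stands between N4 and N5. The alkene carries a methoxy group on C8 and a methyl group on C9. The drawn product has a ring of five atoms, C8, N4, N7, N5 and C9, with each of those groups still on its original atom.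

At the saddle point the reacting atoms N4, N7, N5, C8 and C9 form a ring of five atoms. We locate that saddle point, and the minima on both sides, at B3LYP-D3(BJ)/def2-SVP, and each of the other levels on the board is a single point on those structures. So our questions are plain. How high does the saddle point stand above the separated molecules? By how much, and in which direction, does that number differ from one level to the next? Unless something else is named, barriers are counted from the separated molecules and given in electronic energy, in the gas phase, at B3LYP-D3(BJ)/def2-SVP.

We take the calculated shifts now, one level at a time, and the barriers themselves only then. We begin with a change of basis set alone: with B3LYP-D3(BJ)/def2-SVP as the reference, B3LYP-D3(BJ)/6-31G(d)//B3LYP-D3(BJ)/def2-SVP gives a barrier, counted from the separated molecules, that is 2.0 kcal/mol lower, in electronic energy in the gas phase. Keeping that basis set, we turn to another functional: with B3LYP-D3(BJ)/def2-SVP as the reference, M06-2X/6-31G(d)//B3LYP-D3(BJ)/def2-SVP gives a barrier, counted from the separated molecules, that is 4.3 kcal/mol higher, in electronic energy in the gas phase. Another functional and another basis set come next: with B3LYP-D3(BJ)/def2-SVP as the reference, PBE0-D3(BJ)/def2-TZVP//B3LYP-D3(BJ)/def2-SVP gives a barrier, counted from the separated molecules, that is 3.5 kcal/mol higher, in electronic energy in the gas phase. That leaves the final level on the board: with B3LYP-D3(BJ)/def2-SVP as the reference, ωB97M-V/def2-TZVP//B3LYP-D3(BJ)/def2-SVP gives a barrier, counted from the separated molecules, that is 6.6 kcal/mol higher, in electronic energy in the gas phase.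

Now we write up the barriers themselves, as computed: one set of structures, the saddle point and the minima on both sides as optimised at B3LYP-D3(BJ)/def2-SVP, gives a barrier in electronic energy above the separated molecules in the gas phase of 9.5 kcal/mol at B3LYP-D3(BJ)/def2-SVP, 7.5 kcal/mol at B3LYP-D3(BJ)/6-31G(d), 13.8 kcal/mol at M06-2X/6-31G(d), 13.0 kcal/mol at PBE0-D3(BJ)/def2-TZVP and 16.1 kcal/mol at ωB97M-V/def2-TZVP.

One question remains, and it concerns the two ends of the path. What energy separates the two sides of the step? The calculation opens with a reaction energy of -30.1 kcal/mol at B3LYP-D3(BJ)/def2-SVP in the gas phase, in electronic energy, between the separate, relaxed molecules of the two sides. The change of basis set gives a reaction energy of -32.6 kcal/mol at B3LYP-D3(BJ)/6-31G(d)//B3LYP-D3(BJ)/def2-SVP in the gas phase, in electronic energy, between the separate, relaxed molecules of the two sides. Then we write down a reaction energy of -38.2 kcal/mol at M06-2X/6-31G(d)//B3LYP-D3(BJ)/def2-SVP in the gas phase, in electronic energy, between the separate, relaxed molecules of the two sides, and next to it a reaction energy of -31.6 kcal/mol at PBE0-D3(BJ)/def2-TZVP//B3LYP-D3(BJ)/def2-SVP in the gas phase, in electronic energy, between the separate, relaxed molecules of the two sides. The final entry on the board is a reaction energy of -34.2 kcal/mol at ωB97M-V/def2-TZVP//B3LYP-D3(BJ)/def2-SVP in the gas phase, in electronic energy, between the separate, relaxed molecules of the two sides.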